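`C[C:4]#[N+:7][O-:3].C[C:8](C)=[CH:1]C=O`

Let us draw the ring of atoms in which the bonds change: C4, N7, O3, C8 and C1, five atoms in a loop at the saddle point, with the aldehyde carbonyl group s-trans to the C1-C8 double bond. Three of them come from `C[C:4]#[N+:7][O-:3]`, where a methyl group sits on C4, N7 carries the formal positive charge and O3 the negative one. The other two come from `C[C:8](C)=[CH:1]C=O`, where C8 bears two methyl groups and C1 bears the aldehyde group.

Now we read the product, `C[C:4]1=[N:7][O:3][C:8](C)(C)[C@@H:1]1C=O`. Two bonds form: C4-C1 is a new bond between carbons, and O3-C8 is a new bond that puts the oxygen on the carbon with the two methyl groups. The triple bond C4-N7 is drawn as a double bond in the product, and C1-C8 drops to a single bond. All of this is one step on our board.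

Here we need a convention for the energies: unless something else is named, an energy here is an electronic energy at B3LYP-D3(BJ)/def2-SVP in the gas phase, and a barrier is counted from the separated molecules. The saddle point and the minima on both sides were optimised at B3LYP-D3(BJ)/def2-SVP, and each other level is a single point on those structures.

How high is the barrier at the level that found the structures? What do the other two levels give for it? And what does each say of the reaction energy?

For the level of the geometries, we write down a 6.6 kcal/mol barrier in electronic energy above the separated molecules at B3LYP-D3(BJ)/def2-SVP in the gas phase. Next on the board comes an 8.1 kcal/mol barrier in electronic energy above the separated molecules at PBE0-D3(BJ)/def2-TZVP//B3LYP-D3(BJ)/def2-SVP in the gas phase. The third level yields a 12.4 kcal/mol barrier in electronic energy above the separated molecules at ωB97X-D/def2-TZVP//B3LYP-D3(BJ)/def2-SVP in the gas phase.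

Now the two sides of the arrow. The calculation finds a reaction energy in electronic energy between the separate, relaxed molecules of the two sides at B3LYP-D3(BJ)/def2-SVP in the gas phase that comes to -37.8 kcal/mol. Beside it we put a reaction energy in electronic energy between the separate, relaxed molecules of the two sides at PBE0-D3(BJ)/def2-TZVP//B3LYP-D3(BJ)/def2-SVP in the gas phase that comes to -41.9 kcal/mol. The third entry is a reaction energy in electronic energy between the separate, relaxed molecules of the two sides at ωB97X-D/def2-TZVP//B3LYP-D3(BJ)/def2-SVP in the gas phase that comes to -40.9 kcal/mol.

That leaves the shifts in the barrier, in the same order of levels. Set against B3LYP-D3(BJ)/def2-SVP, PBE0-D3(BJ)/def2-TZVP//B3LYP-D3(BJ)/def2-SVP raises the barrier, counted from the separated molecules, by 1.5 kcal/mol, both in electronic energy in the gas phase. Set against B3LYP-D3(BJ)/def2-SVP, ωB97X-D/def2-TZVP//B3LYP-D3(BJ)/def2-SVP raises the barrier, counted from the separated molecules, by 5.8 kcal/mol, both in electronic energy in the gas phase.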